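The groups at the reacting atoms can be read off the step as drawn: `COC(=O)[C@@H]1[C@@H](C(C)=O)[C@H:7]2[N:3]=[N:2][C@:5]1(C)[N:9]=[N:8]2>>COC(=O)[C@@H]1[C@@H](C(C)=O)[CH:7]=[N:3][N:2]=[C:5]1C.[N:8]#[N:9]`. As drawn, from left to right, this step is a retro-Diels-Alder loss of dinitrogen from the bridged adduct of an azine and an alkene or allene.

The reactant `COC(=O)[C@@H]1[C@@H](C(C)=O)[C@H:7]2[N:3]=[N:2][C@:5]1(C)[N:9]=[N:8]2` is a cage with two bridgehead carbons, C5 and C7, joined by three bridges of two atoms each. One bridge is the nitrogen pair N2 and N3, doubly bonded, with N2 on C5 and N3 on C7. Another is the nitrogen pair N8 and N9, also doubly bonded, with N9 on C5 and N8 on C7. The third is a pair of carbons, each bearing one hydrogen. C5 carries a methyl group, and its neighbour in the carbon bridge carries the ester group. C7 carries a hydrogen, and its neighbour in the carbon bridge carries an acetyl group. Each ring of the cage has six atoms.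

Two bonds break: C5-N9 and N8-C7. N8 and N9 leave as `[N:8]#[N:9]`, and N9-N8 is now a triple bond. N3-N2 drops to a single bond. C5-N2 rises to a double bond, and C7-N3 rises to a double bond. The product `COC(=O)[C@H]1[C:5](C)=[N:2][N:3]=[CH:7][C@@H]1C(C)=O` is a single six-membered ring of four carbons and two nitrogens, in which C5 and C7 each have three neighbours.

One level throughout, B3LYP-D3(BJ)/def2-SVP, gas phase, geometries and harmonic frequencies included; in this class one molecule passes through the saddle point; each barrier is taken from the reactant at its lowest located minimum. No vibration is ever at rest; what all of them keep at absolute zero is the zero-point energy, and its change enters the barrier. This step has an electronic barrier of 9.1 kcal/mol; with zero-point energy it stands at 7.3 kcal/mol: a correction of -1.8 kcal/mol. Over 562 counted steps of the class: a median correction of -1.9 kcal/mol, -2.0 kcal/mol to -1.7 kcal/mol for four in five; this step's correction lies inside that range. The class's lesson for a further step: electronic barrier less 1.9 kcal/mol for the barrier with zero-point energy; a margin of 0.2 kcal/mol covered at least four in five counted steps. Checked on this step itself: 7.2 kcal/mol from the rule, 7.3 kcal/mol from the calculation, a distance of 0.1 kcal/mol, inside the margin.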